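`F[Si:8](F)(F)[CH2:6]/[CH:3]=[CH:9]/c1cccnc1>>F[Si:8](F)(F)[C@@H:9](c1cccnc1)[CH:3]=[CH2:6]`

`Fc1ccccc1/[CH:9]=[CH:3]/[CH2:6][Si:8](F)(F)F>>Fc1ccccc1[C@H:9]([CH:3]=[CH2:6])[Si:8](F)(F)F`

As drawn, from left to right, either reaction is a 1,3-silyl shift of an allylsilane.

The single change between the two structures is the aromatic ring on C9. The 3-pyridyl member carries a pyridine ring, with one ring carbon between the point of attachment and the ring nitrogen. The 2-fluorophenyl member carries a benzene ring with a fluorine on the ring carbon next to the point of attachment. The rest of the two molecules is identical. Each reactant has a trifluorosilyl group, with silicon as Si8, on the methylene carbon C6. C6 is bonded to C3, and C3 is double-bonded to C9, with the silylmethyl group and the ring drawn trans across that double bond. In both reactions the Si8-C9 bond forms and the Si8-C6 bond breaks. C3-C9 drops to a single bond, and C6-C3 rises to a double bond. The changed group sits directly on a reacting atom: C9 gains the bond to silicon. The ring nitrogen and the ring fluorine each stand three bonds from C9. Each product is again an allylsilane: C9 holds the trifluorosilyl group, the ring, one hydrogen and a vinyl group made of C3 and C6, with C6 as its methylene end. C9 is now a stereocentre, drawn as one configuration.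

All barriers here come from one level, B3LYP-D3(BJ)/def2-SVP, in the gas phase; the two barriers have the same kind of zero: the reactant at its lowest located minimum; one set of geometries, from B3LYP-D3(BJ)/def2-SVP, serves both kinds of energy, and the harmonic frequencies come from there too; two barriers that lie 1.0 kcal/mol or less apart count as too close to call; for the free energies every molecule counts as an ideal gas at 1 atm and 298.15 K.

In electronic energy one finds a barrier of 47.6 kcal/mol for the 3-pyridyl member and of 45.4 kcal/mol for the 2-fluorophenyl member, a gap of 2.2 kcal/mol with the 2-fluorophenyl member as the lower.

In free energy the calculation gives 49.0 kcal/mol for the 3-pyridyl member and 47.3 kcal/mol for the 2-fluorophenyl member; between the two lies a gap of 1.7 kcal/mol, the 2-fluorophenyl member being the lower.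

From electronic energy to free energy the 3-pyridyl member's barrier moves by +1.4 kcal/mol and the 2-fluorophenyl member's by +1.9 kcal/mol; taken as the 2-fluorophenyl member's barrier less the 3-pyridyl member's, the gap is -2.2 kcal/mol in electronic energy and -1.7 kcal/mol in free energy, a move of 0.5 kcal/mol.

Over 257 counted pairs, made of 198 reactions of this class, barriers move by 0.4 kcal/mol in the median, gaps by 0.3 kcal/mol, each taken without its sign; in eight of ten pairs the gap moves by 0.6 kcal/mol at most; where the gap is called in electronic energy, in 166 pairs, the order holds in free energy in 153, turns in none and is too close to call in 13; the count takes in this pair too.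

When a further pair of the class is taken up, the gap in free energy is estimated as the gap in electronic energy, plus or minus 0.6 kcal/mol in eight cases of ten; the barriers themselves move somewhat further: 0.4 kcal/mol in the median against 0.3 kcal/mol, less than twice as far; these numbers are on the change of the kind of energy alone, not on how true the harmonic treatment is.

With 0.5 kcal/mol, the move of this pair's gap lies within the allowance of 0.6 kcal/mol; the pair's order holds: the 2-fluorophenyl member has the lower barrier in electronic energy and in free energy.

How often such an estimate holds was counted on some computed cases of the class; for further cases it may hold less often.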